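Let us start with what the drawing gives us: `C[C:4](=[CH:5][CH-:3][N+:6](c1cccc(F)c1)=[CH2:7])[CH3:9]>>C[C:4](/[CH:5]=[CH:3]\[N:6](c1cccc(F)c1)[CH3:7])=[CH2:9]`. On the left, N6 bears the formal positive charge and carries three groups: the fluorinated aryl ring, the methylene end C7 and C3, which bears the formal negative charge. C3 is joined to C5, C5 is double-bonded to C4, and C4 carries two methyl groups. One of them is C9, and H9 is one of its hydrogens.

Now we compare the two sides of the arrow. H9-C9 breaks and H9-C7 forms. C9-C4 rises to a double bond, and so does C5-C3. C4-C5 drops to a single bond, and N6-C7 does the same. The step drawn here, read from left to right, is a [1,6] shift of hydrogen from a methyl group, cis to the dipole on the far carbon of the vinyl group, to the methylene end of a vinyl azomethine ylide, giving an N-methyl-1-aminodiene.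

We have a saddle point and a minimum on each side, all optimised at B3LYP-D3(BJ)/def2-SVP in the gas phase, and every further level is a single point on those structures. How high is the saddle point? And what does each further level give for it?

For the energies, energies are given in electronic energy at B3LYP-D3(BJ)/def2-SVP in the gas phase and a barrier is counted from the reactant at its lowest located minimum, unless something else is named. At the level of the optimisation, the hydrogen shift has a barrier that comes to 3.9 kcal/mol in electronic energy above the reactant at its lowest located minimum at B3LYP-D3(BJ)/def2-SVP in the gas phase.

We take the remaining levels by name. With the dispersion term left out, the step has a barrier that comes to 5.3 kcal/mol in electronic energy above the reactant at its lowest located minimum at B3LYP/def2-SVP//B3LYP-D3(BJ)/def2-SVP in the gas phase. Keeping that term and changing the basis set brings a barrier that comes to 6.2 kcal/mol in electronic energy above the reactant at its lowest located minimum at B3LYP-D3(BJ)/def2-TZVP//B3LYP-D3(BJ)/def2-SVP in the gas phase. The next name on the board gives a barrier that comes to 4.1 kcal/mol in electronic energy above the reactant at its lowest located minimum at PBE0-D3(BJ)/def2-TZVP//B3LYP-D3(BJ)/def2-SVP in the gas phase. Then comes a barrier that comes to 3.8 kcal/mol in electronic energy above the reactant at its lowest located minimum at M06-2X/6-31G(d)//B3LYP-D3(BJ)/def2-SVP in the gas phase. The list closes with a barrier that comes to 3.1 kcal/mol in electronic energy above the reactant at its lowest located minimum at ωB97X-D/def2-SVP//B3LYP-D3(BJ)/def2-SVP in the gas phase.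

What about the two ends of the step, `C=[N+]([CH-]C=C(C)C)c1cccc(F)c1` and `C=C(C)/C=C\N(C)c1cccc(F)c1`? The level of the optimisation gives a -25.7 kcal/mol reaction energy in electronic energy between the reactant and the product, each at its lowest located minimum at B3LYP-D3(BJ)/def2-SVP in the gas phase. In the same order of names, we write down a -24.5 kcal/mol reaction energy in electronic energy between the reactant and the product, each at its lowest located minimum at B3LYP/def2-SVP//B3LYP-D3(BJ)/def2-SVP in the gas phase. Next to it stands a -25.1 kcal/mol reaction energy in electronic energy between the reactant and the product, each at its lowest located minimum at B3LYP-D3(BJ)/def2-TZVP//B3LYP-D3(BJ)/def2-SVP in the gas phase. The board then shows a -25.5 kcal/mol reaction energy in electronic energy between the reactant and the product, each at its lowest located minimum at PBE0-D3(BJ)/def2-TZVP//B3LYP-D3(BJ)/def2-SVP in the gas phase. After that we have a -31.0 kcal/mol reaction energy in electronic energy between the reactant and the product, each at its lowest located minimum at M06-2X/6-31G(d)//B3LYP-D3(BJ)/def2-SVP in the gas phase. The last entry is a -30.2 kcal/mol reaction energy in electronic energy between the reactant and the product, each at its lowest located minimum at ωB97X-D/def2-SVP//B3LYP-D3(BJ)/def2-SVP in the gas phase.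

Now we set each barrier beside the one at the level of the optimisation, keeping the same order. We begin with the dispersion term: at B3LYP-D3(BJ)/def2-SVP, in electronic energy, the D3(BJ) dispersion term lowers the barrier, counted from the reactant at its lowest located minimum, by 1.4 kcal/mol. Next, in electronic energy in the gas phase, the change from B3LYP-D3(BJ)/def2-SVP to B3LYP-D3(BJ)/def2-TZVP//B3LYP-D3(BJ)/def2-SVP raises the barrier, counted from the reactant at its lowest located minimum, by 2.3 kcal/mol. For the following name on the board, in electronic energy in the gas phase, the change from B3LYP-D3(BJ)/def2-SVP to PBE0-D3(BJ)/def2-TZVP//B3LYP-D3(BJ)/def2-SVP moves the barrier, counted from the reactant at its lowest located minimum, by 0.2 kcal/mol: the two values count as about the same. Then, in electronic energy in the gas phase, the change from B3LYP-D3(BJ)/def2-SVP to M06-2X/6-31G(d)//B3LYP-D3(BJ)/def2-SVP moves the barrier, counted from the reactant at its lowest located minimum, by 0.1 kcal/mol: the two values count as about the same. Finally, in electronic energy in the gas phase, the change from B3LYP-D3(BJ)/def2-SVP to ωB97X-D/def2-SVP//B3LYP-D3(BJ)/def2-SVP moves the barrier, counted from the reactant at its lowest located minimum, by 0.8 kcal/mol: the two values count as about the same.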